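Can you walk me through what happens when these two molecules react, from one end of the path to the other?

Gladly. We begin with the drawing: `c1ccc([C:4]#[N+:1][S-:3])cc1.C/[CH:5]=[CH:8]\OC(F)(F)F>>C[C@@H:5]1[C:4](c2ccccc2)=[N:1][S:3][C@@H:8]1OC(F)(F)F`.

Take the left partner first. C4 carries a phenyl ring and is drawn with a triple bond to N1. N1 bears a formal positive charge and is joined to S3, which bears a formal negative charge and carries no other group. So the chain of C4, N1 and S3 has a carbon end with the phenyl ring on it and a bare sulfur end.

Now the right partner. C5 and C8 are joined by the double bond. C5 carries a methyl group and one hydrogen. C8 carries one hydrogen and an oxygen, and that oxygen carries a trifluoromethyl group.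

On the right of the arrow, every one of these groups stays where it was: the phenyl ring on C4, the methyl group on C5, the oxygen on C8. Two bonds form, C4-C5 and S3-C8. The product holds a five-membered ring and carries no formal charges. C5-C8 drops to a single bond, and C4-N1 is drawn triple on the left and double on the right.

As drawn, from left to right, this step is a 1,3-dipolar cycloaddition of a nitrile sulfide to an alkene.

The drawing leaves two things open: how high the climb is, and where on the path the transition state stands. For those we turn to the calculation, and two conventions come with it. Unless something else is named, barriers are counted from the complex of the two partners and given in electronic energy, in the gas phase, at B3LYP-D3(BJ)/def2-SVP. Bond orders are Wiberg bond orders in the IAO basis and charges are IAO charges.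

Look at the pair C4 and C5 and the pair S3 and C8. 2% of the way along the stretch of the path in which the bonds change, the electronic energy at B3LYP-D3(BJ)/def2-SVP in the gas phase lies 11.5 kcal/mol above the complex of the two partners; C4-C5 measures 2.65 Å (bond order 0.05), S3-C8 measures 2.99 Å (0.06).

Where does the transition state lie? 32% of the stretch of the path in which the bonds change lies before the transition state.

How high does it stand? The climb to it comes out as a barrier of 17.6 kcal/mol in electronic energy above the complex of the two partners at B3LYP-D3(BJ)/def2-SVP in the gas phase. Beside that stands a barrier of 19.8 kcal/mol in electronic energy above the complex of the two partners at ωB97M-V/def2-TZVP//B3LYP-D3(BJ)/def2-SVP in the gas phase.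

How far have the two forming bonds come at that saddle point? Early or late is judged here by the bond orders: on average the two forming bonds have come 28% of their way at the transition state (early under 40%, late over 60%), which makes it early; the place on the way, in per cent of the stretch, is a second measure. Along the path the bonds change in one stage.

Now go back to the same atoms, C4 with C5 and S3 with C8. 51% of the way along the stretch of the path in which the bonds change, the electronic energy at B3LYP-D3(BJ)/def2-SVP in the gas phase lies 12.0 kcal/mol above the complex of the two partners; C4-C5 measures 1.96 Å (bond order 0.62), S3-C8 measures 2.57 Å (0.50).

The point at 51% of that stretch is not the path's end: its energy stands 42.6 kcal/mol above the minimum at the product end of the path. The step as a whole shows a -30.6 kcal/mol reaction energy in electronic energy between the minima at the two ends of the path at B3LYP-D3(BJ)/def2-SVP in the gas phase. This step's reaction energy is better taken from ωB97M-V/def2-TZVP, which on the same geometries gives -42.2 kcal/mol.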